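`C[C:6]1=[CH:7][CH:1]=[CH:9]C1.C[CH:4]=[O:3]`

Six atoms carry every change of this step: C9, C1, C7 and C6 of the diene `CC1=CC=CC1`, and C4 and O3 of the aldehyde `CC=O`. At the saddle point these reacting atoms form a ring of six atoms, in the exo arrangement. The labelled equation is `C[C:6]1=[CH:7][CH:1]=[CH:9]C1.C[CH:4]=[O:3]>>C[C@@:6]12C[C@@H:9]([CH:1]=[CH:7]1)[C@H:4](C)[O:3]2`.

The drawn structures tell what has to happen. C9 and C6 are the two ends of the conjugated system of the five-membered carbocycle, and C6 bears a methyl group. C9-C4 forms and C6-O3 forms, which joins the carbonyl carbon to the unsubstituted end and the carbonyl oxygen to the methyl-bearing end. C9-C1 drops to a single bond, and C7-C6 drops to a single bond. C1-C7 rises to a double bond. C4-O3 drops to a single bond. The product `C[C@@H:4]1[O:3][C@@:6]2(C)[CH:7]=[CH:1][C@@H:9]1C2` is a bicyclic ether in which O3 and C4 bridge C6 and C9.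

The saddle point and the minima on both sides were optimised at B3LYP-D3(BJ)/def2-SVP; each other level enters as a single point on those structures. How high is the barrier at each level, and what reaction energy goes with it? How does each number compare with that of the geometry's own level?

For the energies, the level is B3LYP-D3(BJ)/def2-SVP in the gas phase and the energies are given in electronic energy, unless something else is named; a barrier is counted from the separated molecules. The geometry's own level yields a 16.2 kcal/mol barrier in electronic energy above the separated molecules at B3LYP-D3(BJ)/def2-SVP in the gas phase. Exchanging the functional while the basis set stays leads to a 13.4 kcal/mol barrier in electronic energy above the separated molecules at PBE0-D3(BJ)/def2-SVP//B3LYP-D3(BJ)/def2-SVP in the gas phase. The third level in the series has a 20.4 kcal/mol barrier in electronic energy above the separated molecules at ωB97X-D/6-311+G(d,p)//B3LYP-D3(BJ)/def2-SVP in the gas phase. The fourth level returns a 21.9 kcal/mol barrier in electronic energy above the separated molecules at ωB97X-D/def2-TZVP//B3LYP-D3(BJ)/def2-SVP in the gas phase.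

The reaction energies come in the same order of levels. The calculation finds a reaction energy of -9.9 kcal/mol in electronic energy between the separate, relaxed molecules of the two sides at B3LYP-D3(BJ)/def2-SVP in the gas phase. Next stands a reaction energy of -18.1 kcal/mol in electronic energy between the separate, relaxed molecules of the two sides at PBE0-D3(BJ)/def2-SVP//B3LYP-D3(BJ)/def2-SVP in the gas phase. Then comes a reaction energy of -10.6 kcal/mol in electronic energy between the separate, relaxed molecules of the two sides at ωB97X-D/6-311+G(d,p)//B3LYP-D3(BJ)/def2-SVP in the gas phase. The series closes with a reaction energy of -9.6 kcal/mol in electronic energy between the separate, relaxed molecules of the two sides at ωB97X-D/def2-TZVP//B3LYP-D3(BJ)/def2-SVP in the gas phase.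

What remains are the shifts of the barrier against the geometry's own level. Going from B3LYP-D3(BJ)/def2-SVP to PBE0-D3(BJ)/def2-SVP//B3LYP-D3(BJ)/def2-SVP, in electronic energy in the gas phase, lowers the barrier, counted from the separated molecules, by 2.8 kcal/mol. Going from B3LYP-D3(BJ)/def2-SVP to ωB97X-D/6-311+G(d,p)//B3LYP-D3(BJ)/def2-SVP, in electronic energy in the gas phase, raises the barrier, counted from the separated molecules, by 4.2 kcal/mol. Going from B3LYP-D3(BJ)/def2-SVP to ωB97X-D/def2-TZVP//B3LYP-D3(BJ)/def2-SVP, in electronic energy in the gas phase, raises the barrier, counted from the separated molecules, by 5.7 kcal/mol.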